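Three nitrogen atoms in a chain and a terminal alkyne meet in `C/[N:7]=[N+:2](\C)[N-:9]C(=O)C(F)(F)F.C1CC1[C:4]#[CH:8]>>C[N:7]1[N:2](C)[N:9](C(=O)C(F)(F)F)[CH:8]=[C:4]1C1CC1`. In the chain, N7 carries a methyl group and stands at one end, joined by a double bond to N2. The central atom N2 carries the second methyl group and the formal positive charge. N9 stands at the other end, single-bonded to N2, and bears the formal negative charge; its remaining substituent is the trifluoroacetyl group, attached through the carbonyl carbon, with the three fluorine atoms on the carbon beyond it. In the alkyne, C4 carries the cyclopropyl group and C8 carries the hydrogen atom, and a triple bond joins the two carbons. The two ends of the chain and the two ends of the triple bond allow two pairings. The product as drawn has the pairing of N7 with C4 and of N9 with C8: the end with the methyl group meets the carbon with the cyclopropyl group, and the end with the trifluoroacetyl group meets the carbon with the hydrogen atom. Reading round the product gives N7, N2, N9, C8 and C4, a ring of five atoms. N7-C4 forms and N9-C8 forms, and these two bonds close it. N7-N2 drops to a single bond, and C4-C8 drops to a double bond, which stays in the ring between the carbon with the cyclopropyl group and the carbon with the hydrogen atom. Each nitrogen atom of the product has three single bonds, and the formal charges of the chain are gone from the drawing. The methyl groups, the cyclopropyl ring and the trifluoroacetyl group stay on the atoms that carried them. How high the barrier of this ring closure stands is the next question.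

Each number in a solvent rests on single points at the gas-phase geometries, in electronic energy at B3LYP-D3(BJ)/def2-SVP, and is set against the gas phase; the barrier is counted from the complex of the two partners; up to 0.5 kcal/mol counts as about the same. The calculation assigns this ring closure a barrier of 18.3 kcal/mol in the gas phase. The conductor-like model raises the barrier by 1.8 kcal/mol in acetonitrile and raises it by 1.0 kcal/mol in toluene. SMD raises the barrier by 1.8 kcal/mol in acetonitrile and raises it by 0.4 kcal/mol in toluene: the second counts as about the same as in the gas phase. The two continuum models part most for toluene: SMD gives a barrier 0.6 kcal/mol lower than the conductor-like model. The charges are IAO charges. The labelled atoms are N7, N2 and N9 of the nitrogen chain and C4 and C8 of the alkyne, and at them N7-C4 and N9-C8 form, N7-N2 drops to a single bond and C4-C8 drops to a double bond. At the transition state the labelled atoms bear 0.28 e less charge, signs aside, than at the reactant end of the path. Take 100 steps computed alike whose labelled atoms bear over 0.10 e less charge, signs aside, at the transition state: acetonitrile in the conductor-like model lowers the barrier in 31 of them, leaves it about the same in 35 and raises it in 34; this step is among the 34 with the higher barrier; in SMD acetonitrile raises this step's barrier.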